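`[cH:8]1[cH:11][n:6][n:1][cH:9][n:4]1.C[C:7](CO)=[CH2:5]>>C[C@@:7]1(CO)[C@H:11]2[CH:8]=[N:4][C@H:9]([N:1]=[N:6]2)[CH2:5]1`

`[cH:8]1[cH:11][n:6][n:1][cH:9][n:4]1.CC(=O)[C:7](C)=[CH2:5]>>CC(=O)[C@@:7]1(C)[C@@H:11]2[CH:8]=[N:4][C@@H:9]([N:1]=[N:6]2)[CH2:5]1`

As drawn, from left to right, either reaction is a Diels-Alder reaction of an azine with an alkene or allene.

Same in both reactions: the azine, a triazine, is a six-membered ring of three carbons (C8, C9, C11) and three nitrogens (N1, N4, N6), with N6 bonded to N1 and with N4 sitting between C9 and C8. Also the same: the alkene has a terminal methylene C5, double-bonded to C7, and C7 carries a methyl group. Two bonds form, C11-C7 and C9-C5, so the azine is bridged across C11 and C9, opposite atoms of its ring. No bond breaks as drawn. C7-C5 drops to a single bond. In the ring, C11-N6, N1-C9, C8-C11 and C9-N4 drop to single bonds, while N6-N1 and C8-N4 each rise to a double bond.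

The one thing changed sits right on C7, an atom that gains a bond: the hydroxymethyl member has a hydroxymethyl group there, the acetyl member an acetyl group. Each product is a bicycle with bridgeheads C11 and C9, linked by three two-atom bridges: C7-C5, N6-N1 and C8-N4. C7 ends up a quaternary carbon bearing the methyl and the varied group.

At 1.0 kcal/mol or less a gap counts as too close to call; for either member a barrier is the height above the separated molecules; the kind of energy and the level stay the same throughout: electronic energy, at B3LYP-D3(BJ)/def2-SVP; each structure is the one optimised in the gas phase, and the solvent model is laid on it by a single point.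

In the gas phase, the hydroxymethyl member has a barrier of 13.4 kcal/mol and the acetyl member one of 15.1 kcal/mol, a gap of 1.7 kcal/mol with the hydroxymethyl member as the lower.

The hydroxymethyl member comes to a barrier of 15.8 kcal/mol in a conductor-like polarizable continuum model of acetonitrile, the acetyl member to one of 16.2 kcal/mol: the two lie 0.4 kcal/mol apart, too close to call.

The barriers move by +2.4 kcal/mol for the hydroxymethyl member and by +1.1 kcal/mol for the acetyl member between the gas phase and the conductor-like model of acetonitrile; the acetyl member's barrier less the hydroxymethyl member's makes a gap of +1.7 kcal/mol before the change and of +0.4 kcal/mol after, a move of 1.3 kcal/mol.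

Taking the counted pairs of the class together, 406 pairs of 314 reactions, a barrier's move has a median size of 1.1 kcal/mol, a gap's move one of 0.7 kcal/mol, and eight of ten gaps move by no more than 1.4 kcal/mol; among the 254 pairs with a called gap in the gas phase the order is the same in the conductor-like model of acetonitrile for 192, the other way round for 5 and too close to call for 57; this pair is among those counted.

Turning to a further pair of the class, the estimate of the gap in the conductor-like model of acetonitrile is the gap in the gas phase, to within 1.4 kcal/mol in eight cases of ten; a single barrier moves further, though by less than twice as much: 1.1 kcal/mol in the median against 0.7 kcal/mol; none of these numbers says how accurate the continuum model is.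

The gap of this pair moves by 1.3 kcal/mol, which lies within the 1.4 kcal/mol of eight in ten; and the order that is called in the gas phase cannot be called in the conductor-like model of acetonitrile.

How often such an estimate holds was counted on some computed cases of the class; for further cases it may hold less often.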